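How far along its path does the saddle point of this step lie, and where does that place the step among others of its class?

At the reactant end of the path, before any bond has started to change, the molecule is `COC(=O)c1ccc(/[CH:4]=[CH:8]\[O:9][CH2:1][C:5]#[CH:6])cc1`. The other end of the path is `COC(=O)c1ccc([C@H:4]([CH:6]=[C:5]=[CH2:1])[CH:8]=[O:9])cc1`. The step drawn here, read from left to right, is a propargyl Claisen-type [3,3]-sigmatropic rearrangement to an allene.

The reactant is a propargyl vinyl ether. C4 and C8 are joined by a double bond, and C8 is bonded to the ether oxygen O9. O9 is bonded in turn to the methylene carbon C1, and C1 to C5. C5 and C6 are the two alkyne carbons, with C6 at the terminal position. The chain of reacting atoms thus runs C4, C8, O9, C1, C5, C6, and its two ends are C4 and C6.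

C4 bears a hydrogen and a benzene ring, and that ring has a methyl ester group para to C4. This aryl group is the one substituent on the chain. C8 and C6 each carry one hydrogen, C1 carries two, and C5 carries none. O9 has no substituent beyond its two chain neighbours.

Between the two ends of the path, one new bond forms, C4-C6, and one bond breaks, O9-C1. Four further bonds change their order. C8-O9 rises to a double bond, which gives an aldehyde group. C4-C8 drops to a single bond. C1-C5 rises to a double bond. C5-C6 drops from a triple bond to a double bond.

The product therefore holds an allene, with C1 as its methylene end, C5 as its middle carbon and C6 as the carbon bonded to C4. C4 is now a saturated stereocentre, and its four neighbours are a hydrogen, the aryl group, the aldehyde carbon C8 and the allene carbon C6. The ester group is carried through unchanged, at the same para position of the ring.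

At the saddle point, the six reacting atoms form a ring. How far have C4-C6 and O9-C1 come there, and how high does that saddle point stand?

How far a bond has come means the share that it has made of its change in Wiberg bond order between the path's two ends; energies are electronic, at B3LYP-D3(BJ)/def2-SVP, in the gas phase, counted from the minimum at the reactant end of the path. 27.9 kcal/mol up to the saddle point, -18.1 kcal/mol from end to end of the path. The saddle point has C4-C6 at 2.35 Å (bond order 0.25) and O9-C1 at 1.92 Å (bond order 0.43). At the saddle point the two forming and breaking bonds have come 40% of their way on the mean; its class, 150 steps computed alike, has a median of 39%, with eight of ten from 32% to 40%: this step lies at the upper edge of that span, within a point of its end. Cut in two at their median reaction energy, -23.1 kcal/mol, these steps part so: the more downhill half has its saddle points at a median of 37%, the other half at 40%: in this class the bonds have come less far at the saddle points of the more downhill steps; this step is of the less downhill half. Three classes computed alike, in the order of their median reaction energies, each with that median and with the median of how far the bonds have come at its saddle points: a 1,3-dipolar cycloaddition of a sulfine (a thiocarbonyl oxide) to an alkyne, 656 steps: -56.8 kcal/mol, 30%; this step's class, 150 steps: -23.1 kcal/mol, 39%; a Chugaev elimination, 110 steps: +5.0 kcal/mol, 46%. In this step's class the bonds have come within 7 points of the class's median in eight of ten or more of the steps: so much to allow for on a next step of the class; less far the more downhill that next step is. At the more reliable ωB97M-V/def2-TZVP the median reaction energy for the 1,3-dipolar cycloaddition of a sulfine to an alkyne would be about -49 kcal/mol in place of -56.8 kcal/mol.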